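Here is what the forecaster looked at, and I look at the same thing: `C[C:6](C)(/[CH:1]=[CH:2]/c1cccc(C(F)(F)F)c1)[O:7][C:5]#[N:9]>>C[C:6](C)=[CH:1][C@H:2](c1cccc(C(F)(F)F)c1)[N:9]=[C:5]=[O:7]`.

The forecaster thought of a single cyclic event. I want the atoms straight before I go on with that thought. On the left, C6 carries two methyl groups and O7. O7 is joined to C5, and C5 holds N9 by a triple bond. C6 is also joined to C1, and C1 is double-bonded to C2. C2 bears the aryl ring, and that ring carries the trifluoromethyl group. On the right, C6 is double-bonded to C1, and C2 carries the aryl ring and N9. N9, C5 and O7 now make a chain of two double bonds.

So I can list the changes. N9-C2 forms. O7-C6 breaks. C1-C2 drops to a single bond. C6-C1 rises to a double bond. C5-O7 rises to a double bond as well. N9-C5 goes from triple to double. I walk the loop from O7 through C5, N9, C2 and C1 to C6, and I count six atoms. That inventory is settled, and I name the step.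

The step drawn here, read from left to right, is a [3,3]-sigmatropic rearrangement of an allylic cyanate or thiocyanate to an isocyanate or isothiocyanate.

Now back to the forecaster's reasoning. The forecaster pictured those six atoms as one cyclic array. It reasoned that the substituents would make the step easy. The forecaster argued that the two methyl groups on C6 would stabilise incipient positive character at that end. The aryl ring on C2 should stabilise developing charge along the allylic system. The forecaster thought that the cyanate fragment would accept negative charge. It inferred that the transition state would have some zwitterionic character. That character should loosen the structure. The breaking O7-C6 bond should then be well stretched. The forming N9-C2 bond should still be long. The forecaster concluded with a figure for the barrier and a figure for each of these two bonds. It expected a central transition state.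

I stop there and go to the calculation, one item at a time.

I begin with the bond that breaks. The calculation starts from O7-C6 at 1.51 Å at the reactant end of the path. Then comes O7-C6 at 2.18 Å at the transition state. The forecast of 2.00 Å for O7-C6 came out 0.18 Å too short.

Next is the bond that forms. The path brings it to N9-C2 at 1.45 Å at the product end of the path. The saddle point has N9-C2 at 2.57 Å at the transition state. The forecast of 2.30 Å for N9-C2 came out 0.27 Å too short.

With both distances noted, I ask how high the climb is. Energies are given in free energy (harmonic, 1 M) at ωB97M-V/def2-TZVP//B3LYP-D3(BJ)/def2-SVP in the gas phase and a barrier is counted from the minimum at the reactant end of the path, unless something else is named. The climb comes out as a barrier of 14.6 kcal/mol above the minimum at the reactant end of the path, in free energy (harmonic, 1 M) at ωB97M-V/def2-TZVP//B3LYP-D3(BJ)/def2-SVP in the gas phase. The blind forecast of 19.0 kcal/mol for the barrier in free energy (harmonic, 1 M) above the minimum at the reactant end of the path at ωB97M-V/def2-TZVP//B3LYP-D3(BJ)/def2-SVP in the gas phase came out 4.4 kcal/mol too high.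

I also want the two ends of the path compared. Between them stands a -21.5 kcal/mol reaction energy between the minima at the two ends of the path, in free energy (harmonic, 1 M) at ωB97M-V/def2-TZVP//B3LYP-D3(BJ)/def2-SVP in the gas phase.

Now I look inside the saddle point. Bond orders are Wiberg bond orders in the IAO basis and charges are IAO charges, at B3LYP-D3(BJ)/def2-SVP. The optimised structure has O7-C6 with a bond order of 0.23 at the transition state and N9-C2 with a bond order of 0.13. The cyanate part has C5-O7 with a bond order of 1.53 and N9-C5 with a bond order of 2.38. The allyl part has C6-C1 with a bond order of 1.36 and C1-C2 with a bond order of 1.52.

Charges mean something to me only as pairs, so I take each atom at both points. The nitrogen has -0.32 e on N9 at the reactant end of the path and then -0.45 e on N9 at the transition state. The oxygen has -0.31 e on O7 at the reactant end of the path and then -0.43 e on O7 at the transition state. The tertiary carbon has 0.25 e on C6 at the reactant end of the path and then 0.21 e on C6 at the transition state. The aryl-bearing carbon has -0.11 e on C2 at the reactant end of the path and then -0.02 e on C2 at the transition state.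

How far has each bond come? O7-C6 stands at 71% of its change in bond order. N9-C2 stands at 13% of its change in bond order. The two forming and breaking bonds have made 42% of their change in bond order on average. O7-C6 is further along than N9-C2 at the transition state. The step runs with a synchronicity of 0.32 at the transition state.

I turn to the path as a whole. The path runs in two stages through a single transition state, with no minimum between them.

One question remains: where on the path does the saddle point sit? The blind forecast that the transition state would be central holds: the transition state is central.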